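The forecaster thought first of where the sulfur would end up. The step as drawn is `CC[C:4]#[C:2][CH2:8][O:6][S:5]C>>CC[C:4](=[C:2]=[CH2:8])[S@:5](C)=[O:6]`.

The step drawn here, read from left to right, is a [2,3]-sigmatropic rearrangement of a propargylic sulfenate to an allenyl sulfoxide.

What can be read off the two structures? On the left, S5 carries a methyl group and is joined to O6. O6 is joined to the methylene carbon C8, and C8 is joined to C2, one end of the triple bond C4-C2. The other end, C4, bears the ethyl group. On the right, S5 is bonded to C4, to its methyl group and, by a double bond, to O6, while C4, C2 and C8 make up the allene. So C4-S5 forms and C8-O6 breaks. As drawn, the triple bond C4-C2 becomes a double bond, C2-C8 rises to a double bond, and O6-S5 rises to a double bond as well. At the transition state the reacting atoms C4, C2, C8, O6 and S5 form a ring of five atoms.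

How easily should this step go? The forecaster reasoned that the sulfur-oxygen bond on the left was weak beside the double bond it would become. It reasoned too that a new carbon-sulfur bond would be gained in exchange for the carbon-oxygen single bond. The allene was thought to cost something against the triple bond. The forecaster judged that the overall step should still release energy and that the chain should suit the ring. The forecaster inferred a figure for the barrier from these considerations.

What should the transition state look like? The forecaster argued that a step releasing energy between bonds of unequal strength should have an early transition state. The forecaster expected C8-O6 to be clearly stretched at that point. It reasoned that C4-S5 should still be long, since a large atom such as sulfur would bond at considerable distance. The forecaster concluded with a figure for each of the two lengths.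

How high is the barrier, then? Unless the sentence names something else, read every energy as electronic energy at ωB97M-V/def2-TZVP on geometries from B3LYP-D3(BJ)/def2-SVP in the gas phase and every barrier as measured from the reactant at its lowest located minimum. The calculation gives a 23.3 kcal/mol barrier at ωB97M-V/def2-TZVP//B3LYP-D3(BJ)/def2-SVP in the gas phase, in electronic energy, above the reactant at its lowest located minimum. The blind forecast of 17.0 kcal/mol for the barrier in electronic energy above the reactant at its lowest located minimum at ωB97M-V/def2-TZVP//B3LYP-D3(BJ)/def2-SVP in the gas phase lies 6.3 kcal/mol under the calculated value.

How far apart stand the atoms of the new bond? The optimised structures show a C4-S5 distance of 1.86 Å at the product end of the path and a C4-S5 distance of 2.32 Å at the transition state. The forecast of 2.35 Å for C4-S5 is 0.03 Å longer than the calculated value and counts as a hit.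

And the bond that breaks? Along the same path the calculation has a C8-O6 distance of 1.43 Å at the reactant end of the path and a C8-O6 distance of 1.97 Å at the transition state. The forecast of 1.90 Å for C8-O6 is 0.07 Å shorter than the calculated value and counts as a hit.

The next question concerns bond orders and charges, and by bond order is meant the Wiberg bond order in the IAO basis, by charge the IAO charge, at B3LYP-D3(BJ)/def2-SVP. What does the saddle point look like in these terms? The two bonds drawn as forming and breaking show a bond order of 0.38 for C4-S5 at the transition state and a bond order of 0.42 for C8-O6. The other bonds of the ring show a bond order of 1.47 for C2-C8, a bond order of 1.15 for O6-S5 and a bond order of 2.29 for C4-C2. On the sulfur the calculation has a charge of 0.32 e on S5 at the reactant end of the path and a charge of 0.69 e on S5 at the transition state. The oxygen carries a charge of -0.50 e on O6 at the reactant end of the path and a charge of -0.67 e on O6 at the transition state.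

Where, finally, does the transition state stand on the way from one structure to the other? Along the path the bonds change in one stage. C4-S5 stands at 49% of its change in bond order at the transition state. C8-O6 stands at 56% of its change in bond order. The two forming and breaking bonds have made 53% of their change in bond order on average. The blind forecast that the transition state would be early does not hold: the transition state is central.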